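The bonds to make and break in `C[N+:8](C)(C)[N-:4][C:6](=[O:1])[c:7]1cccc(Br)c1>>C[N:8](C)C.Brc1ccc[c:7]([N:4]=[C:6]=[O:1])c1` are C7-N4, which forms, and C7-C6 and N4-N8, which both break. The step drawn here, read from left to right, is a Curtius-type rearrangement of an N-acyl aminimide, the carbon group passing from the acyl carbon to nitrogen as the tertiary amine leaves.

On the left stands one neutral molecule that carries two formal charges. N8 holds three methyl groups and the positive charge, and its fourth bond runs to N4, which carries the negative charge. N4 has one further partner, the carbonyl carbon C6, and C6 is double-bonded to O1. The third bond of C6 runs to C7, a carbon of a benzene ring with a bromine meta to it. On the right stand two separate molecules, both free of formal charges. One is trimethylamine, `C[N:8](C)C`, in which N8 is neutral and bonded to its three methyl groups alone. The other is the aryl isocyanate `[O:1]=[C:6]=[N:4][c:7]1cccc(Br)c1`, whose ring carbon C7 bears N4. C6-N4 rises to a double bond. C6 has two neighbours on this side, N4 and O1, where the left side gives it three. N4 also has two neighbours on each side: N8 and C6 on the left, C6 and C7 on the right.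

One set of geometries, optimised at B3LYP-D3(BJ)/def2-SVP, serves both levels; by reaction energy is meant the difference between the separate, relaxed molecules of the two sides; all energies are electronic energies in the gas phase. For this step the calculation gives a reaction energy of -17.2 kcal/mol at B3LYP-D3(BJ)/def2-SVP and of -14.1 kcal/mol at ωB97M-V/def2-TZVP, a shift of +3.1 kcal/mol. Over 33 counted steps of this class, the same change of level shifts the reaction energy by +3.1 kcal/mol in the median, by +2.3 kcal/mol to +3.3 kcal/mol in eight of ten; this step, one of those counted, lies inside that span. Given a further step of the class, the estimate of the reaction energy at ωB97M-V/def2-TZVP is the value at B3LYP-D3(BJ)/def2-SVP plus 3.1 kcal/mol; 0.8 kcal/mol is the margin, as far as that span reaches from the median; the margin is on the shift between the two levels alone, not on how accurate either level is. On this step -17.2 kcal/mol plus 3.1 kcal/mol gives -14.1 kcal/mol, which is the value computed at ωB97M-V/def2-TZVP to the tenth; taken over unchanged, the value at B3LYP-D3(BJ)/def2-SVP would lie 3.1 kcal/mol from the one at ωB97M-V/def2-TZVP.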